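In `CC(C)C[C:7]([C:1](C)=[O:9])=[C:8]=[O:5].C[C:10]#[CH:3]>>CC(C)C[c:7]1[c:1](C)[o:9][c:10](C)[cH:3][c:8]1=[O:5]` two bonds have to be made, O9-C10 and C8-C3, and no bond has to be broken. As drawn, from left to right, this step is a [4+2] cycloaddition of an alpha-oxoketene with an alkyne to a 4H-pyran-4-one. The oxoketene `C[C:1](=[O:9])[C:7](=[C:8]=[O:5])CC(C)C` holds the chain O9-C1-C7-C8, and the two new bonds form at its end atoms. O9 is the carbonyl oxygen of an acetyl group, whose carbon C1 also bears a methyl group. C7, bonded to C1, carries an isobutyl group and is double-bonded to the ketene carbon C8. C8 is double-bonded to O5 as well and bears no other substituent. The alkyne `[CH:3]#[C:10]C` is propyne: C10 bears a methyl group, C3 bears a hydrogen, and a triple bond joins the two. O9 bonds to the methyl-bearing carbon C10, and C8 bonds to the hydrogen-bearing carbon C3. Four drawn bonds change their order in the same step: O9-C1 drops to a single bond, C7-C8 drops to a single bond, C1-C7 rises to a double bond, and C10-C3 passes from a triple to a double bond. The product `C[c:10]1[cH:3][c:8](=[O:5])[c:7](CC(C)C)[c:1](C)[o:9]1` has a new six-membered ring of O9, C10, C3, C8, C7 and C1, with O5 as a carbonyl oxygen on C8. In this ring C1 and C10 each bear a methyl group, C7 bears the isobutyl group and C3 bears its hydrogen. On geometries from B3LYP-D3(BJ)/def2-SVP throughout: electronic energies in the gas phase, with barriers from the separated molecules. 21.4 kcal/mol at B3LYP/def2-SVP, 15.9 kcal/mol at B3LYP-D3(BJ)/def2-SVP: this step's barrier moves by -5.5 kcal/mol between the two. The class's own record, 127 steps computed alike: a median move of -6.0 kcal/mol, eight of ten from -6.9 kcal/mol to -5.2 kcal/mol: this step lies inside that span. Add the class's median to a barrier at B3LYP/def2-SVP: in eight of ten or more of these steps the sum lay within 0.9 kcal/mol of the barrier at B3LYP-D3(BJ)/def2-SVP; on a next step of the class allow for as much. For this step the sum is 15.4 kcal/mol and the barrier at B3LYP-D3(BJ)/def2-SVP 15.9 kcal/mol: 0.5 kcal/mol apart, within the allowance; with nothing added the two barriers lie 5.5 kcal/mol apart; this step is itself among the 127 steps counted.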